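For the reaction `O=C(Nc1c(ccc(c1)-c1sccc1)N)c1ccc([C@H](N)[C:3]([O-:8])=O)cc1.[CH3:6][Cl:2]>>c1cc(ccc1C(Nc1cc(-c2sccc2)ccc1N)=O)[C@@H]([C:3](=O)[O:8][CH3:6])N.[Cl-:2]`, how large is the barrier, and how long are the bonds O8-C6 and C6-Cl2 at the transition state?

The forecaster pictured O8 attacking C6 opposite Cl2 in one step. The forecaster assumed that the open methyl carbon would add almost nothing to the barrier. It reasoned that electronics and the stabilisation of the anion in the reactants should set the height. The forecaster reasoned that a carboxylate should be a weak nucleophile with its charge spread out. It expected a neutral ester and a chloride ion to make the step clearly downhill. In the forecaster's view the neighbouring groups should push the barrier upward slightly. The forecaster reasoned that the alpha amino group and the amide hydrogen might make contacts with the carboxylate, but was mistaken about the amide hydrogen, which lies out of reach across the para-substituted benzene ring. It argued that such contacts would steady the reactants and would have to loosen partly as charge moved from oxygen to chlorine. The forecaster judged that drawing the reactants into an ordered line should cost a small amount too. The forecaster argued that a downhill step would stretch C6-Cl2 clearly but not extremely. It expected O8-C6 to stay clearly longer than an ester single bond because of the poor nucleophile and chlorine's larger radius.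

As drawn, the step is a displacement of halide from an alkyl halide by a carboxylate. As drawn, O8-C6 forms and C6-Cl2 breaks, while C3 stays bonded to O8 in the ester group.

Both energies and geometries stem from the neural network potential OrbMol v2. For the energies, gas-phase free energy (1 atm, 298 K, low modes treated after Grimme) is meant, counted from the partners' complex, unless said otherwise. The calculation gives the step a barrier of 19.2 kcal/mol. The blind forecast of 22.0 kcal/mol for the barrier came out 2.8 kcal/mol too high. The barrier rests on one initial conformer.

How far the bonds have changed comes next, and GFN2-xTB provided the Wiberg bond orders and the charges. Across the attacked carbon the calculation yields an O8-C6 bond order of 0.36 at the transition state beside a C6-Cl2 bond order of 0.51. On the carboxyl side, the computed structure shows a C3-O8 bond order of 1.40. The substrate has given up charge at the transition state, and the chloromethane has taken up charge at the transition state.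

Now the lengths. The chloromethane has C6-Cl2 measuring 1.81 Å at the start of the path. Next comes a C6-Cl2 distance of 2.27 Å in the transition state. The forecast of 2.18 Å for C6-Cl2 was 0.09 Å too short. On the oxygen side, the ester carries O8-C6 measuring 1.43 Å at the product end of the path. The same bond shows O8-C6 measuring 1.98 Å at the saddle. The forecast of 1.98 Å for O8-C6 came out right to the printed digit. The potential was fitted to ωB97M-V in def2-TZVPD.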